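State the barrier of the step `CC(=O)OC[C:8]#[N+:3][CH-:7]/[C:1](C)=[N:9]/C1CC1>>CC(=O)OC[c:8]1[n:3][cH:7][c:1](C)[n:9]1C1CC1`, and say from which starting point, at which level of theory and in which medium that number is counted.

In the reactant `CC(=O)OC[C:8]#[N+:3][CH-:7]/[C:1](C)=[N:9]/C1CC1`, C8 carries a methylene group bearing the acetate ester and is triple-bonded to N3, which has a formal positive charge. C7, next to N3, carries one hydrogen and a formal negative charge. C1 carries a methyl group and is double-bonded to N9, and N9 carries the cyclopropyl ring. C8 and N9 stand at the two ends of the open chain C8, N3, C7, C1, N9. The one bond that must form is C8-N9. C8-N3 drops to a double bond, C1-N9 drops to a single bond and C7-C1 rises to a double bond. The product `CC(=O)OCc1ncc(C)n1C1CC1` has a five-membered ring, and the ester side chain, the methyl group and the cyclopropyl ring all remain on it. As drawn, from left to right, this step is a ring closure of a C-imidoyl nitrile ylide to an imidazole.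

How high is the saddle point between these two structures? From which minimum is that height counted? How far does the number move with the level of theory, and how far with a continuum medium?

Unless something else is named, an energy here is an electronic energy at ωB97M-V/def2-TZVP on geometries from B3LYP-D3(BJ)/def2-SVP in the gas phase and a barrier is counted from the reactant at its lowest located minimum. The calculation assigns this saddle point a 3.0 kcal/mol barrier above the reactant at its lowest located minimum, in electronic energy at ωB97M-V/def2-TZVP//B3LYP-D3(BJ)/def2-SVP in the gas phase.

The path also has a minimum at its reactant end, and this starting point yields a 1.1 kcal/mol barrier above the minimum at the reactant end of the path, in electronic energy at ωB97M-V/def2-TZVP//B3LYP-D3(BJ)/def2-SVP in the gas phase.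

The next question is the level of theory, with the structures held as they are. One set of structures, the saddle point and the minima on both sides as optimised at B3LYP-D3(BJ)/def2-SVP, gives a barrier in electronic energy above the reactant at its lowest located minimum in the gas phase of 2.9 kcal/mol at B3LYP-D3(BJ)/def2-SVP, 4.5 kcal/mol at B3LYP/6-31G(d), 3.7 kcal/mol at ωB97X-D/def2-TZVP and 3.0 kcal/mol at ωB97M-V/def2-TZVP.

Two of these values can be set against the value at the level of the geometries. In electronic energy in the gas phase, the change from B3LYP-D3(BJ)/def2-SVP to B3LYP/6-31G(d)//B3LYP-D3(BJ)/def2-SVP raises the barrier, counted from the reactant at its lowest located minimum, by 1.6 kcal/mol. In electronic energy in the gas phase, the change from B3LYP-D3(BJ)/def2-SVP to ωB97X-D/def2-TZVP//B3LYP-D3(BJ)/def2-SVP moves the barrier, counted from the reactant at its lowest located minimum, by 0.8 kcal/mol: the two values count as about the same.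

What remains is the continuum medium, with two models for each of two solvents. For the first solvent, the barrier, counted from the reactant at its lowest located minimum, moves by 0.2 kcal/mol on the way from the gas phase into a conductor-like polarizable continuum model of acetonitrile, at B3LYP-D3(BJ)/def2-SVP, in electronic energy: the two values count as about the same, and the barrier, counted from the reactant at its lowest located minimum, moves by 0.5 kcal/mol on the way from the gas phase into the SMD (solvation model based on density) continuum model of acetonitrile, at B3LYP-D3(BJ)/def2-SVP, in electronic energy: the two values count as about the same. For the second solvent, the barrier, counted from the reactant at its lowest located minimum, moves by 0.2 kcal/mol on the way from the gas phase into a conductor-like polarizable continuum model of toluene, at B3LYP-D3(BJ)/def2-SVP, in electronic energy: the two values count as about the same, and the barrier, counted from the reactant at its lowest located minimum, moves by 0.5 kcal/mol on the way from the gas phase into the SMD (solvation model based on density) continuum model of toluene, at B3LYP-D3(BJ)/def2-SVP, in electronic energy: the two values count as about the same.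

Where does the step lead? The step carries a reaction energy that comes to -56.9 kcal/mol between the minima at the two ends of the path, in electronic energy at B3LYP-D3(BJ)/def2-SVP in the gas phase. The step shows a reaction energy that comes to -64.3 kcal/mol between the minima at the two ends of the path, in electronic energy at ωB97M-V/def2-TZVP//B3LYP-D3(BJ)/def2-SVP in the gas phase.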